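At what point of its path lies the saddle point of the step `COC(=O)[C:9]1=[C:4](Cl)[N:1](C)[C:10](=[O:3])[C:8]1=[O:7]>>COC(=O)[C:9](/[C:4](Cl)=[N:1]/C)=[C:8]=[O:7].[C-:10]#[O+:3]`, how does that point go with the reaction energy, and where does this step stand among its like?

The bonds to be broken are N1-C10 and C10-C8, and no bond forms between atoms that are unconnected in the reactant.

As drawn, from left to right, this step is a loss of carbon monoxide from a pyrrole-2,3-dione to an imidoylketene.

The reactant, `COC(=O)[C:9]1=[C:4](Cl)[N:1](C)[C:10](=[O:3])[C:8]1=[O:7]`, is a five-membered ring of one nitrogen and four carbons, which runs from N1 through C4, C9, C8 and C10 back to N1. The ring's one carbon-carbon double bond joins C9 to C4. C8 and C10 are neighbouring carbonyl carbons: C8 bears O7 and C10 bears O3. C10 has three neighbours, N1, C8 and O3, and carries no other group.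

Three groups sit on the ring. N1 carries a methyl group, C4 carries a chlorine atom, and C9 carries a methyl ester group. The chlorine atom therefore stands on a carbon next to N1, and the ester group stands on a carbon next to C8.

The products are `[C-:10]#[O+:3]`, which is carbon monoxide and consists of C10 and O3, and the open chain `COC(=O)[C:9](/[C:4](Cl)=[N:1]/C)=[C:8]=[O:7]`. Both broken bonds meet at C10, so this carbon departs with its oxygen O3 and the ring opens.

In the open chain, C9 keeps the ester group and is bonded to both C8 and C4. C4 keeps the chlorine atom, and N1 keeps the methyl group. N1-C4 rises to a double bond. C9-C4 drops to a single bond. C8-C9 rises to a double bond, and the atoms C9, C8 and O7 make up the ketene unit. C10-O3 rises to the triple bond of carbon monoxide, drawn with a formal negative charge on C10 and a formal positive charge on O3. C8-O7 is drawn as a double bond on both sides of the arrow.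

Energies are electronic, at B3LYP-D3(BJ)/def2-SVP in the gas phase, counted from the minimum at the reactant end of the path; how far a bond has come means the share made of its change in Wiberg bond order between the path's two ends.

This step's barrier is 41.3 kcal/mol and its reaction energy +29.1 kcal/mol.

The saddle point in numbers: N1-C10 2.10 Å (bond order 0.29) and C10-C8 2.18 Å (bond order 0.30).

The 49 steps of its class, computed alike, have a median of 75% for how far the two breaking bonds have come at the saddle point, and eight of ten lie between 71% and 78%; here it is 70% on the mean: this step lies at the lower edge of that span.

Cut in two at their median reaction energy, +39.7 kcal/mol, these steps part so: the less uphill half has its saddle points at a median of 73%, the other half at 75%: in this class the bonds have come less far at the saddle points of the less uphill steps; this step is of the less uphill half.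

Beside two other classes computed alike, from the most downhill on, each with its median reaction energy and the median of how far the bonds have come at its saddle points: 405 steps of the kind a 1,3-dipolar cycloaddition of a sulfine (a thiocarbonyl oxide) to an alkyne: -57.5 kcal/mol, 30%; 251 steps of the kind a [2+2] cycloaddition of two ketenes to a 4-alkylidene beta-lactone (the diketene type): -30.8 kcal/mol, 33%; this step's own class, 49 steps: +39.7 kcal/mol, 75%. For steps of this kind the more reliable ωB97M-V/def2-TZVP puts the reaction energy about 9 kcal/mol lower than B3LYP-D3(BJ)/def2-SVP does, which would make it about +20 kcal/mol for this step. At ωB97M-V/def2-TZVP the median reaction energy for this step's class would be about +31 kcal/mol in place of +39.7 kcal/mol. At ωB97M-V/def2-TZVP the median reaction energy for the 1,3-dipolar cycloaddition of a sulfine to an alkyne would be about -50 kcal/mol in place of -57.5 kcal/mol.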